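`N#Cc1ccc([C:6]2=[CH:9][CH:1]=[CH:5][CH2:10][S:2](=O)(=O)[CH2:3]2)cc1`

Read the drawing before anything else. S2 is a sulfone sulfur with two oxygens on it, and it sits in a seven-membered ring between two methylene carbons, C3 and C10. C3 is joined to C6, which carries a phenyl ring with a cyano group on it and is double-bonded to C9. C10 is joined to C5, an alkene carbon with one hydrogen, and C5 is double-bonded to C1.

The reaction as drawn: `N#Cc1ccc([C:6]2=[CH:9][CH:1]=[CH:5][CH2:10][S:2](=O)(=O)[CH2:3]2)cc1>>N#Cc1ccc([C:6](/[CH:9]=[CH:1]\[CH:5]=[CH2:10])=[CH2:3])cc1.O=[S:2]=O`.

The step drawn here, read from left to right, is a cheletropic loss of sulfur dioxide from a 2,7-dihydrothiepine 1,1-dioxide to a hexa-1,3,5-triene whose middle double bond is cis along the chain.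

Two bonds break, C10-S2 and C3-S2, and S2 leaves with its two oxygens. In the drawing C10-C5, C1-C9 and C6-C3 rise to a double bond; C5-C1 and C9-C6 drop to a single bond. C3 and C10 end up as the methylene ends of the triene, and C6 keeps the aryl ring.

From these structures alone, what should happen? The forecaster reasoned that the ring would trade two allylic carbon-sulfur bonds for a small stable molecule and a conjugated triene, and it concluded that the loss should be reachable with heating. The two carbon-sulfur bonds were not expected to behave alike. The forecaster reasoned, mistakenly, that charge or radical character developing at C3 should spread through C6 into the aryl ring and toward the cyano group, while C10 would have only the alkene carbon C5 beside it; in fact such character can reach the aryl ring from C10, through the diene, but not from C3, whose allyl unit has C6 as its middle carbon. From that mistaken premise it expected C3-S2 to stretch first, with C10-S2 lagging. It expected the two bonds to stay coupled, since both would have to break for the sulfur dioxide to depart. A single stage should then result, with a central transition state.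

Now the path itself. Energies are given in electronic energy at B3LYP-D3(BJ)/def2-SVP in the gas phase, unless something else is named, and a barrier is counted from the minimum at the reactant end of the path. The charges are IAO charges and the bond orders are of Wiberg's kind, in the IAO basis.

The bonds to watch are C10-S2 and C3-S2. At 25% of the stretch of the path in which the bonds change the electronic energy at B3LYP-D3(BJ)/def2-SVP in the gas phase is 14.9 kcal/mol above the minimum at the reactant end of the path, with C10-S2 at 2.25 Å (bond order 0.45), C3-S2 at 1.94 Å (0.64).

Where does the transition state lie? The transition state comes at 50% of the stretch of the path in which the bonds change. The blind forecast that the transition state would be central does not hold: the two breaking bonds have made 65% of their change in bond order at the transition state, on average: by that measure (under 40% early, over 60% late) it is late; where it lies on the way, in per cent of the stretch, is another measure.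

How high is the climb? The calculation gives a barrier of 38.1 kcal/mol in electronic energy above the minimum at the reactant end of the path at ωB97M-V/def2-TZVP//B3LYP-D3(BJ)/def2-SVP in the gas phase. The path's own figure is a barrier of 21.3 kcal/mol in electronic energy above the minimum at the reactant end of the path at B3LYP-D3(BJ)/def2-SVP in the gas phase. The blind forecast of 28.0 kcal/mol for the barrier in electronic energy above the minimum at the reactant end of the path at B3LYP-D3(BJ)/def2-SVP in the gas phase was 6.7 kcal/mol too high.

Do C10-S2 and C3-S2 break together or one after the other? The blind forecast that C3-S2 would change before C10-S2 along the path does not hold: along the path C3-S2 lags behind C10-S2. C10-S2 reaches half of its change at 32% of the stretch of the path in which the bonds change. C3-S2 reaches half of its change at 48% of that stretch. As for the shape of the whole path, the blind forecast that the path would run in one stage holds: along the path the bonds change in one stage.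

Back to S2 and its two carbons, C3 and C10. At 99% of the stretch of the path in which the bonds change the electronic energy at B3LYP-D3(BJ)/def2-SVP in the gas phase is 16.7 kcal/mol above the minimum at the reactant end of the path, with C10-S2 at 3.00 Å (bond order 0.02), C3-S2 at 2.71 Å (0.09).

At 99% of that stretch the path is not yet at its end: the energy there lies 4.4 kcal/mol above the minimum at the product end of the path. The step closes with a reaction energy in electronic energy between the minima at the two ends of the path at B3LYP-D3(BJ)/def2-SVP in the gas phase that comes to 12.3 kcal/mol. On the same geometries the more reliable ωB97M-V/def2-TZVP gives this step a reaction energy of +21.9 kcal/mol.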